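Question: what does the step `C[CH2:5][CH2:8][N:2](N)[CH:1](N)N>>N[N+:2]([C-:1](N)N)=[CH2:8].C[CH3:5]` do to its bonds, and what margin does its barrier give for a further step of the same sort?

Sorted by what happens to the bonds, this step stands with steps that start from one molecule, from two public data sets, recomputed at one level, in which likewise a carbon-hydrogen bond forms, a carbon-carbon bond breaks, a carbon-hydrogen bond breaks and a carbon-nitrogen single bond becomes a double bond. Of a structure only the changing bonds, and which of them have an atom in common, decide on membership; 9 non-hydrogen atoms is the largest member's size.

C1 bears two amino groups, the hydrogen H1 and N2. N2 bears a third amino group and a propyl chain. The chain is attached through its methylene carbon C8, and the next carbon along it, C5, is a second methylene carbon that carries the terminal methyl group. The reactant `C[CH2:5][CH2:8][N:2](N)[CH:1](N)N` is open-chain and has no formal charge. Counting along the skeleton from C1, the atoms run N2, C8, C5, and H1 stands on the far end of that line from C5. Two bonds break, C1-H1 and C8-C5, and one forms, C5-H1. The hydrogen lost by C1 is the hydrogen gained by C5, and the chain is cut between its two methylene carbons. One molecule becomes two. The smaller one is ethane, `C[CH3:5]`, in which C5 now bears the former H1. The other, `[CH2:8]=[N+:2](N)[C-:1](N)N`, has two formal charges of opposite sign on neighbouring atoms: C1, now without a hydrogen, bears the negative charge, and N2 bears the positive charge and a double bond to the methylene end.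

B3LYP-D3(BJ)/def2-SVP for energies, geometries and harmonic frequencies alike, an ideal gas at 298.15 K and 1 atm; in this class one molecule passes through the saddle point, and barriers count from the minimum at the reactant end of the path. Zero-point energy, thermal enthalpy and entropy all change on the way up; the first two changes, and minus the temperature times the third, make the electronic barrier a free energy of activation. This step's barrier is 78.4 kcal/mol in electronic energy and 72.0 kcal/mol in free energy: a correction of -6.4 kcal/mol. Taken alone the entropy term amounts to -0.9 kcal/mol; with one molecule, translation is kept and rotation nearly so, and what changes is vibration. -5.9 kcal/mol is the median correction over 38 of the class's steps, and -7.3 kcal/mol to -3.7 kcal/mol holds four in five of them; the step told here lies inside that range. A margin of 2.2 kcal/mol around the electronic barrier less 5.9 kcal/mol took in at least four in five of these steps: keep it for a further step. Here: 72.5 kcal/mol with the median correction, 72.0 kcal/mol by the calculation: 0.5 kcal/mol apart, inside the margin. With the geometries unchanged, a better level, ωB97M-V/def2-TZVP, gives this step an electronic barrier of 86.8 kcal/mol.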